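Student: What does the correction on this step's reaction energy come to, and how closely can I estimate it for a further step?

Tutor: Let us start with the groups that sit at the reacting atoms in the drawing: `CC(=O)[N-:7][N+:5](C)=[CH2:3].N#CC[CH:4]=[CH2:1]>>CC(=O)[N:7]1[N:5](C)[CH2:3][CH2:1][C@H:4]1CC#N`.

As drawn, from left to right, this step is a 1,3-dipolar cycloaddition of an azomethine imine to an alkene.

On the left stand two separate molecules. The dipole is `[CH2:3]=[N+:5](C)[N-:7]C(C)=O`. Its N7 bears an acetyl group and the negative formal charge, and its N5 bears a methyl group and the positive formal charge. C3 is a methylene end, joined to N5 by a double bond. The alkene is `[CH2:1]=[CH:4]CC#N`, with a double bond between C1 and C4. C1 is its methylene end, and C4 bears the cyanomethyl group.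

On the right stands a single molecule, `CC(=O)[N:7]1[C@H:4](CC#N)[CH2:1][CH2:3][N:5]1C`, built around a five-membered ring. The ring runs from N7 to N5, on to C3, C1 and C4, and back to N7.

Two bonds are new on the product side. C3-C1 forms between the two methylene ends, and N7-C4 forms between the anionic nitrogen and the alkene carbon that bears the cyanomethyl group. C3-N5 drops to a single bond, and C1-C4 drops to a single bond. The formal charges on N7 and N5 are gone from the product. C4 is a stereocentre in the product as drawn.

The class is one in which two molecules become one; for both reaction energies the reactant side's energy is taken off the product side's: a difference between the separate, relaxed molecules of the two sides; the geometries, the harmonic frequencies and the energies all come from one level, B3LYP-D3(BJ)/def2-SVP in the gas phase. In electronic energy the reaction energy is -50.6 kcal/mol, with zero-point energy -45.8 kcal/mol: this step's correction comes to +4.8 kcal/mol. Every vibration keeps some energy even at absolute zero, its zero-point energy; where two molecules join, part of their translation and rotation turns into new vibrations, which add to the product side's zero-point energy. Whatever the class, over 22,029 computed steps in which two molecules become one, the largest with 28 non-hydrogen atoms, the correction has a median of +4.5 kcal/mol, and four in five lie between +3.4 kcal/mol and +5.6 kcal/mol; a step of an unknown class can go by this: add 4.5 kcal/mol to its electronic reaction energy, give or take 1.1 kcal/mol. That margin comes from the classes counted, most of them cycloadditions, and holds less often outside them. Narrowed to this class (238 counted steps) the median correction is +4.7 kcal/mol and four in five fall between +4.3 kcal/mol and +5.1 kcal/mol; the step told here stands inside that range. To estimate the reaction energy with zero-point energy of a further step of this class, add 4.7 kcal/mol to its electronic reaction energy and allow 0.4 kcal/mol, that range's farthest reach from its median; it is the correction's spread that the margin measures: how accurate the reaction energy is at this level is another matter. Worked on this step, the rule by the count of molecules gives -46.1 kcal/mol; computed: -45.8 kcal/mol; 0.3 kcal/mol apart, inside the count's margin of 1.1 kcal/mol. By the class's rule the estimate is -50.6 kcal/mol plus 4.7 kcal/mol, or -45.9 kcal/mol: a gap of 0.1 kcal/mol to the computed -45.8 kcal/mol, inside that rule's margin of 0.4 kcal/mol; the nearer estimate is the class's.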